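The reactant `O[C:8]1=[N:7]N[CH:3]=[CH:9]C1` is a six-membered ring. C8 bears the hydroxyl group and is double-bonded to N7. N7 is bonded to a second ring nitrogen that carries a hydrogen, and that nitrogen is bonded to C3. C3 is double-bonded to C9, and a methylene group links C9 back to C8.

Which bonds must change to reach `O[C:8]12C[CH:9]1[CH:3]1N[N:7]21`? Two new bonds cross the ring: C8-C9 forms, and C3-N7 forms. C3-C9 drops to a single bond, and C8-N7 drops to a single bond. In the product C8, C9 and the methylene carbon make up a three-membered ring, C3 and the two nitrogens make up another, and C8, C9, C3 and N7 enclose a four-membered ring between them. The hydroxyl group stays on C8.

What does the saddle point look like? The reacting atoms C8, C9, C3 and N7 form a ring of four atoms there. The saddle point and the minima on both sides of it were optimised at B3LYP-D3(BJ)/def2-SVP, and every other level is a single point on those structures.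

How high is the climb out of the reactant? A convention comes before any energy: barriers are counted from the minimum at the reactant end of the path; unless something else is named they are given in electronic energy, in the gas phase, at B3LYP-D3(BJ)/def2-SVP. The calculation gives a 108.4 kcal/mol barrier in electronic energy above the minimum at the reactant end of the path at B3LYP-D3(BJ)/def2-SVP in the gas phase.

Where does the product end of the path lie? For this the calculation gives a reaction energy in electronic energy between the minima at the two ends of the path at B3LYP-D3(BJ)/def2-SVP in the gas phase that comes to 81.9 kcal/mol.

What remains of these two numbers once the dispersion term is left out? The calculation then gives a 108.0 kcal/mol barrier in electronic energy above the minimum at the reactant end of the path at B3LYP/def2-SVP//B3LYP-D3(BJ)/def2-SVP in the gas phase. As for the shift, at B3LYP-D3(BJ)/def2-SVP, in electronic energy, the D3(BJ) dispersion term moves the barrier, counted from the minimum at the reactant end of the path, by 0.4 kcal/mol, which counts as about the same. For the two ends of the path the calculation gives a reaction energy in electronic energy between the minima at the two ends of the path at B3LYP/def2-SVP//B3LYP-D3(BJ)/def2-SVP in the gas phase that comes to 81.1 kcal/mol.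

What does the third level make of the same step? Here the calculation gives a 101.2 kcal/mol barrier in electronic energy above the minimum at the reactant end of the path at M06-2X/def2-TZVP//B3LYP-D3(BJ)/def2-SVP in the gas phase. For the two ends of the path it gives a reaction energy in electronic energy between the minima at the two ends of the path at M06-2X/def2-TZVP//B3LYP-D3(BJ)/def2-SVP in the gas phase that comes to 71.5 kcal/mol.

How does the barrier move against the level of the geometry? By the calculation, set against B3LYP-D3(BJ)/def2-SVP, M06-2X/def2-TZVP//B3LYP-D3(BJ)/def2-SVP lowers the barrier, counted from the minimum at the reactant end of the path, by 7.3 kcal/mol, both in electronic energy in the gas phase.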